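Look at the reactant with me, `CO[C:1]([O:4][CH2:5][C:3](C#N)=[CH2:6])=[CH2:9]`, and read off what sits on the reacting atoms. C1 carries a methoxy group, the ring-to-be oxygen O4 and the terminal methylene C9. O4 is bonded to the methylene C5, and C5 is bonded to C3. C3 carries a cyano group and is doubly bonded to the other terminal methylene, C6. You have two double bonds, C9-C1 and C3-C6, joined through O4 and C5.

What has to happen to reach `CO[C:1](=[O:4])[CH2:9][CH2:6][C:3](C#N)=[CH2:5]`? C9-C6 forms between the two methylene ends. O4-C5 breaks. C1-O4 rises to a double bond, which gives the carbonyl of a methyl ester. C5-C3 rises to a double bond as well. C9-C1 drops to a single bond, and C3-C6 drops to a single bond. Count the atoms involved: C1, O4, C5, C3, C6 and C9. At the saddle point these reacting atoms form a ring of six atoms, and its shape is a chair.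

The saddle point and the minima on both sides of it were optimised at B3LYP-D3(BJ)/def2-SVP in the gas phase. Every other level you will hear about is a single point on those optimised structures. Now the questions that stay open. How high is the barrier for this step? How does the number differ when another level evaluates the same structures? And what does each level say about the reaction energy?

A convention before any number: energies are given in electronic energy at B3LYP-D3(BJ)/def2-SVP in the gas phase, unless something else is named, and a barrier is counted from the reactant at its lowest located minimum. For the barrier itself, with the saddle point and the minima on both sides kept as optimised at B3LYP-D3(BJ)/def2-SVP, the barrier in electronic energy above the reactant at its lowest located minimum in the gas phase comes to 17.9 kcal/mol at B3LYP-D3(BJ)/def2-SVP, 19.1 kcal/mol at B3LYP/def2-SVP, 20.7 kcal/mol at M06-2X/6-311+G(d,p), 18.1 kcal/mol at PBE0-D3(BJ)/def2-SVP, 16.8 kcal/mol at PBE0-D3(BJ)/def2-TZVP and 22.0 kcal/mol at ωB97X-D/def2-SVP.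

Next, the reaction energies, level by level. At the geometry's own level the step has a reaction energy of -37.3 kcal/mol in electronic energy between the separate, relaxed molecules of the two sides at B3LYP-D3(BJ)/def2-SVP in the gas phase. The single point beside it yields a reaction energy of -38.0 kcal/mol in electronic energy between the separate, relaxed molecules of the two sides at B3LYP/def2-SVP//B3LYP-D3(BJ)/def2-SVP in the gas phase. You then meet a reaction energy of -37.3 kcal/mol in electronic energy between the separate, relaxed molecules of the two sides at M06-2X/6-311+G(d,p)//B3LYP-D3(BJ)/def2-SVP in the gas phase. The next two levels share a name up to the basis set: one returns a reaction energy of -39.3 kcal/mol in electronic energy between the separate, relaxed molecules of the two sides at PBE0-D3(BJ)/def2-SVP//B3LYP-D3(BJ)/def2-SVP in the gas phase, the other a reaction energy of -39.3 kcal/mol in electronic energy between the separate, relaxed molecules of the two sides at PBE0-D3(BJ)/def2-TZVP//B3LYP-D3(BJ)/def2-SVP in the gas phase. The remaining level has a reaction energy of -39.7 kcal/mol in electronic energy between the separate, relaxed molecules of the two sides at ωB97X-D/def2-SVP//B3LYP-D3(BJ)/def2-SVP in the gas phase.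

How far does each barrier stand from that of the geometry's own level? Take them in the same order. Set against B3LYP-D3(BJ)/def2-SVP, B3LYP/def2-SVP//B3LYP-D3(BJ)/def2-SVP raises the barrier, counted from the reactant at its lowest located minimum, by 1.2 kcal/mol, both in electronic energy in the gas phase. Set against B3LYP-D3(BJ)/def2-SVP, M06-2X/6-311+G(d,p)//B3LYP-D3(BJ)/def2-SVP raises the barrier, counted from the reactant at its lowest located minimum, by 2.8 kcal/mol, both in electronic energy in the gas phase. Set against B3LYP-D3(BJ)/def2-SVP, PBE0-D3(BJ)/def2-SVP//B3LYP-D3(BJ)/def2-SVP moves the barrier, counted from the reactant at its lowest located minimum, by 0.2 kcal/mol, which counts as about the same, both in electronic energy in the gas phase. Set against B3LYP-D3(BJ)/def2-SVP, PBE0-D3(BJ)/def2-TZVP//B3LYP-D3(BJ)/def2-SVP lowers the barrier, counted from the reactant at its lowest located minimum, by 1.1 kcal/mol, both in electronic energy in the gas phase. Set against B3LYP-D3(BJ)/def2-SVP, ωB97X-D/def2-SVP//B3LYP-D3(BJ)/def2-SVP raises the barrier, counted from the reactant at its lowest located minimum, by 4.2 kcal/mol, both in electronic energy in the gas phase.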